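`CC(C)[C:2]#[N+:5][O-:1].CS/[CH:6]=[CH:4]/C`

Start with the bonds, class. Two bonds have to be made: C2-C4 forms, and O1-C6 forms. Nothing in the drawing has to be cut outright. You begin with two molecules, `CC(C)[C:2]#[N+:5][O-:1]` and `CS/[CH:6]=[CH:4]/C`. In the one, the chain O1, N5, C2 carries an isopropyl group on C2, a formal negative charge on O1 and a formal positive charge on N5. In the other, C6 bears the methylthio group and C4 bears a methyl group. What else must change in the drawing? C2-N5 drops to a double bond, and C4-C6 drops to a single bond. The result is `CS[C@@H:6]1[O:1][N:5]=[C:2](C(C)C)[C@H:4]1C`, with a five-membered ring in which O1 is joined to the carbon that holds the sulfur.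

What does the saddle point look like? There the reacting atoms form a ring of five atoms. That saddle point, and the minima on both sides of it, were optimised at B3LYP-D3(BJ)/def2-SVP; every other level named below is a single point on those structures.

Now you need an energy, and before that a convention: what follows is electronic energy at B3LYP-D3(BJ)/def2-SVP in the gas phase wherever nothing else is named, with each barrier counted from the separated molecules. How high is the climb at the geometry's own level? The calculation finds a 6.6 kcal/mol barrier in electronic energy above the separated molecules at B3LYP-D3(BJ)/def2-SVP in the gas phase. And what comes back once the ring has closed? Here you get a -43.7 kcal/mol reaction energy in electronic energy between the separate, relaxed molecules of the two sides at B3LYP-D3(BJ)/def2-SVP in the gas phase.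

What does the same step cost at another level? Take the nearest name on the list. The single points yield a 15.2 kcal/mol barrier in electronic energy above the separated molecules at B3LYP/def2-SVP//B3LYP-D3(BJ)/def2-SVP in the gas phase. As for the shift, set against B3LYP-D3(BJ)/def2-SVP, B3LYP/def2-SVP//B3LYP-D3(BJ)/def2-SVP raises the barrier, counted from the separated molecules, by 8.7 kcal/mol, both in electronic energy in the gas phase. The accompanying number for the whole step is a -35.2 kcal/mol reaction energy in electronic energy between the separate, relaxed molecules of the two sides at B3LYP/def2-SVP//B3LYP-D3(BJ)/def2-SVP in the gas phase.

Next, keep the basis set and change the rest of the name. You then have an 11.1 kcal/mol barrier in electronic energy above the separated molecules at ωB97X-D/def2-SVP//B3LYP-D3(BJ)/def2-SVP in the gas phase. In the comparison, set against B3LYP-D3(BJ)/def2-SVP, ωB97X-D/def2-SVP//B3LYP-D3(BJ)/def2-SVP raises the barrier, counted from the separated molecules, by 4.6 kcal/mol, both in electronic energy in the gas phase. For the whole step this level has a -49.5 kcal/mol reaction energy in electronic energy between the separate, relaxed molecules of the two sides at ωB97X-D/def2-SVP//B3LYP-D3(BJ)/def2-SVP in the gas phase.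

And with the other basis set? The computed value is a 12.0 kcal/mol barrier in electronic energy above the separated molecules at ωB97X-D/6-311+G(d,p)//B3LYP-D3(BJ)/def2-SVP in the gas phase. With it comes a -47.3 kcal/mol reaction energy in electronic energy between the separate, relaxed molecules of the two sides at ωB97X-D/6-311+G(d,p)//B3LYP-D3(BJ)/def2-SVP in the gas phase. How does that stand beside the starting level? Set against B3LYP-D3(BJ)/def2-SVP, ωB97X-D/6-311+G(d,p)//B3LYP-D3(BJ)/def2-SVP raises the barrier, counted from the separated molecules, by 5.5 kcal/mol, both in electronic energy in the gas phase.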